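Groups on the reacting atoms, read off `C[n:2]1[n:5][n:8][c:7](-c2ccc(C3CCC3)cc2)[n:3]1>>C[N-:2][N+:3]#[C:7]c1ccc(C2CCC2)cc1.[N:5]#[N:8]`: a methyl group sits on N2, and a benzene ring sits on C7, with a cyclobutyl group para to the ring carbon that carries C7.

The step drawn here, read from left to right, is a loss of dinitrogen from a 2,5-disubstituted tetrazole to a nitrile imine.

The ring of `C[n:2]1[n:5][n:8][c:7](-c2ccc(C3CCC3)cc2)[n:3]1` has five atoms, in the order N2, N5, N8, C7, N3 and back to N2. Four of the five are nitrogen, and the one carbon is C7. N2 has three neighbours: the methyl carbon, N5 and N3. C7 also has three: N8, N3 and the attached carbon of the benzene ring. N5, N8 and N3 carry no substituent. The two substituted ring atoms, N2 and C7, are not bonded to each other: N3 is the single atom between them on one side, and N5 and N8 are the pair between them on the other. Written with localised bonds, the ring has double bonds at C7-N3 and N5-N8, and single bonds at the other three ring positions.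

Two ring bonds break: C7-N8 and N2-N5. Those two cuts open the ring at two places and separate N5 and N8 as one diatomic molecule, `[N:5]#[N:8]`, with N5-N8 as its triple bond. One molecule gives two. The other product, `C[N-:2][N+:3]#[C:7]c1ccc(C2CCC2)cc1`, is an open chain with C7-N3 drawn as a triple bond. In it, N3 bears a formal positive charge, and N2 bears a formal negative charge beside its methyl group. C7 keeps its benzene ring. The two formal charges cancel, and the chain is neutral overall. The benzene ring, the cyclobutyl group and the methyl group take part in none of these bond changes.

Counted from the reactant at its lowest located minimum; in this class one molecule passes through the saddle point; all at B3LYP-D3(BJ)/def2-SVP, geometries and harmonic frequencies too, as an ideal gas at 298.15 K and 1 atm. From electronic to Gibbs free energy a barrier adds three changes: zero-point energy, thermal enthalpy, and entropy times minus the temperature. A correction of -4.7 kcal/mol leads from 44.0 kcal/mol in electronic energy to 39.3 kcal/mol in free energy. One molecule keeps its translation and nearly all its rotation: the entropy term alone comes to -1.6 kcal/mol. Four in five of 197 counted reactions of the class show a correction from -5.0 kcal/mol to -4.1 kcal/mol, median -4.7 kcal/mol; here it lies inside that range. A margin of 0.6 kcal/mol around the electronic barrier less 4.7 kcal/mol took in at least four in five of these reactions: keep it for a further reaction. Here: 44.0 kcal/mol less 4.7 kcal/mol leaves 39.3 kcal/mol, against 39.3 kcal/mol computed: 0.0 kcal/mol apart, inside the margin.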